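Look at what sits on the reacting atoms in `C[S:7](C)=O.O=[N+]([O-])c1ccc([C:3](=[O:5])[O:4][OH:6])cc1>>C[S:7](C)(=O)=[O:6].O=[N+]([O-])c1ccc([C:3]([OH:5])=[O:4])cc1`. As drawn, from left to right, this step is an oxidation of a sulfoxide to a sulfone by a peracid. The barrier is computed for the neutral sulfoxide and the neutral peracid in the gas phase, so it gives no rate, and this step alone does not show how a sulfoxide compares with its sulfide.

What does S7 carry in the sulfoxide? You count two methyl groups and one doubly bonded oxygen, three neighbours in all, and no formal charge anywhere in that molecule. Now turn to the peracid. C3 stands on a benzene ring, a ring of six carbons, and the ring carbon para to C3 bears a nitro group, the one place in either reactant with formal charges. C3 itself carries O5 through a double bond and O4 through a single bond. O4 is joined to O6, and O6 carries H6, so the chain runs from C3 through two oxygens to a hydrogen.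

Which atom does the peracid hand to the sulfoxide? It is O6, the outer oxygen of that chain: the new bond S7-O6 forms, and O6-O4 breaks. And where does H6 go? O6-H6 breaks, and H6-O5 forms, on the oxygen that is drawn doubly bonded to C3 in the peracid. What does that do at C3? C3-O5 drops to a single bond, and O4-C3 rises to a double bond. In the products, S7 now bears two doubly bonded oxygens, O6 among them, and C3 is the carbon of a carboxylic acid with the former H6 on O5.

Barriers from the separated molecules, in electronic energy, in the gas phase, on geometries optimised at B3LYP-D3(BJ)/def2-SVP. At B3LYP/def2-SVP this step's barrier is 7.0 kcal/mol, at B3LYP-D3(BJ)/def2-SVP 3.7 kcal/mol: a move by -3.3 kcal/mol. That move has a median of -4.5 kcal/mol in its class (44 steps computed alike) and runs from -5.2 kcal/mol to -3.3 kcal/mol in eight of ten: this step lies at the upper edge of that span. For a next step computed alike expect the barrier at B3LYP-D3(BJ)/def2-SVP within 1.2 kcal/mol of its barrier at B3LYP/def2-SVP plus the class's median: of the steps counted, eight of ten or more bear that out. If nothing is added, this step's barrier at B3LYP/def2-SVP is 3.3 kcal/mol off the one at B3LYP-D3(BJ)/def2-SVP; adding the median gives 2.5 kcal/mol and leaves 1.2 kcal/mol: within the allowance. The 44 steps counted include this step.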